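Two bonds have to be made and none has to be broken in the reaction `CC(=O)[N-:3]/[N+:7](C)=[N:2]/C.FC(F)(F)[C:8]#[CH:1]>>CC(=O)[N:3]1[N:7](C)[N:2](C)[C:8](C(F)(F)F)=[CH:1]1`: N2-C8 and N3-C1. The step drawn here, read from left to right, is a 1,3-dipolar cycloaddition of an azimine to an alkyne. The azimine is a chain of three nitrogen atoms. Its terminal atom N3 carries the formal negative charge and an acetyl group, its central atom N7 carries the formal positive charge and a methyl group, and its other terminal atom N2 carries a methyl group and is double-bonded to N7. The alkyne is a terminal one: C8, the partner of N2, bears the trifluoromethyl group, and C1, the partner of N3, bears a hydrogen. N2-N7 drops to a single bond, and the triple bond C8-C1 becomes a double bond. The formal charges on N3 and N7 are gone in the product, a neutral five-membered ring made up of N3, N7, N2, C8 and C1, in which the three nitrogen atoms stand in a row. The level is B3LYP-D3(BJ)/def2-SVP throughout, and the kind of energy is electronic; nothing was optimised in a solvent model: the gas-phase geometries are kept, and the energy in such a model is computed on them as they are; barriers are heights above the separated molecules. This step's barrier is 2.0 kcal/mol in the gas phase and 5.4 kcal/mol in a conductor-like polarizable continuum model of acetonitrile, and the shift is +3.4 kcal/mol. Looking at all 406 counted steps of this class, the median of the shifts is +3.6 kcal/mol, and +1.4 kcal/mol to +5.9 kcal/mol is the span of eight in ten; this step, itself counted, lies within that span. Where a further step of this class comes in, the estimate of the barrier in the conductor-like model of acetonitrile is the value in the gas phase plus 3.6 kcal/mol; the margin on that is 2.3 kcal/mol, the farthest that the span runs from its median; the margin takes up the spread of the shift: how near a continuum model comes to a real solvent is another matter; more than half of the median shift is margin here (2.3 kcal/mol of 3.6 kcal/mol): the direction carries to a further step, the size much less so. Carried out on this step, the rule gives 2.0 kcal/mol plus 3.6 kcal/mol, that is 5.6 kcal/mol; the barrier computed in the conductor-like model of acetonitrile is 5.4 kcal/mol, so that 0.2 kcal/mol lies between the two, inside the margin; with nothing added the gap would be 3.4 kcal/mol.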